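How high is the barrier of this step, and what does "the barrier" mean?

Look first at the groups around the reacting atoms in `CO[C:6](=[CH2:5])[O:7][CH2:4]/[CH:9]=[CH:3]/c1ccccc1Cl>>CO[C:6]([CH2:5][C@H:3](c1ccccc1Cl)[CH:9]=[CH2:4])=[O:7]`. C6 carries a methoxy group, is double-bonded to the methylene end C5 and is joined through O7 to C4. C4 is a methylene next to C9, and C9 is double-bonded to C3, which bears a benzene ring with a chlorine on the carbon beside the point of attachment.

As drawn, from left to right, this step is a Claisen-type [3,3]-sigmatropic rearrangement of an allyl vinyl or allyl aryl ether, sulfide or amine.

C5-C3 forms and O7-C4 breaks in the same step. C6-O7 rises to a double bond and C4-C9 rises to a double bond; C5-C6 drops to a single bond and C9-C3 drops to a single bond. The six atoms C5, C6, O7, C4, C9 and C3 form the ring of the transition state, a chair.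

What might one foresee from this? The forecaster reasoned that the lone pair of the methoxy group would push electron density into C5. It expected this push to loosen the breaking bond and strengthen the forming one. The forecaster expected a barrier below that of an allyl vinyl ether without the methoxy group. The forecaster reasoned that the aryl ring would stabilize the reactant through conjugation and also stabilize the partial charge at C3. These two effects should nearly cancel. The forecaster reasoned that a carbon-carbon double bond and an ether carbon-oxygen bond would be traded for a carbonyl double bond and a new carbon-carbon single bond. That exchange should be strongly downhill, but the lost conjugation of the aryl ring should cost some energy.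

Now for your question. One saddle point can be quoted as several numbers, all of them correct, so we must be clear about what each one counts.

The setting, unless another is named: electronic energy, ωB97M-V/def2-TZVP//B3LYP-D3(BJ)/def2-SVP, the gas phase, with a barrier measured from the reactant at its lowest located minimum.

For this saddle point the calculation finds a barrier of 23.2 kcal/mol in electronic energy above the reactant at its lowest located minimum at ωB97M-V/def2-TZVP//B3LYP-D3(BJ)/def2-SVP in the gas phase.

The blind forecast of 23.0 kcal/mol for the barrier in electronic energy above the reactant at its lowest located minimum at ωB97M-V/def2-TZVP//B3LYP-D3(BJ)/def2-SVP in the gas phase was 0.2 kcal/mol too low, which counts as a hit.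

Zero-point energy comes next, with a barrier of 22.1 kcal/mol in electronic energy with zero-point energy above the reactant at its lowest located minimum at ωB97M-V/def2-TZVP//B3LYP-D3(BJ)/def2-SVP in the gas phase. Enthalpy then brings a barrier of 21.6 kcal/mol in enthalpy above the reactant at its lowest located minimum at ωB97M-V/def2-TZVP//B3LYP-D3(BJ)/def2-SVP in the gas phase. Free energy appears as a barrier of 24.4 kcal/mol in free energy (harmonic, 1 atm) above the reactant at its lowest located minimum at ωB97M-V/def2-TZVP//B3LYP-D3(BJ)/def2-SVP in the gas phase. A different treatment of the low modes leads to a barrier of 23.2 kcal/mol in free energy (low modes after Grimme, 1 atm) above the reactant at its lowest located minimum at ωB97M-V/def2-TZVP//B3LYP-D3(BJ)/def2-SVP in the gas phase.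

One term remains. The standard state of a free energy is the reference concentration of a dissolved species, the amount per volume at which its free energy is quoted. On that footing come a barrier of 24.4 kcal/mol in free energy (harmonic, 1 M) above the reactant at its lowest located minimum at ωB97M-V/def2-TZVP//B3LYP-D3(BJ)/def2-SVP in the gas phase and a barrier of 23.2 kcal/mol in free energy (low modes after Grimme, 1 M) above the reactant at its lowest located minimum at ωB97M-V/def2-TZVP//B3LYP-D3(BJ)/def2-SVP in the gas phase.

Finally, where does the step lead?

The path ends on a -36.3 kcal/mol reaction energy in electronic energy between the minima at the two ends of the path at ωB97M-V/def2-TZVP//B3LYP-D3(BJ)/def2-SVP in the gas phase. The calculation also has a -34.2 kcal/mol reaction energy in electronic energy between the minima at the two ends of the path at B3LYP-D3(BJ)/def2-SVP in the gas phase. The step shows a -34.4 kcal/mol reaction energy in electronic energy between the reactant and the product, each at its lowest located minimum at ωB97M-V/def2-TZVP//B3LYP-D3(BJ)/def2-SVP in the gas phase.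

The blind forecast of -27.0 kcal/mol for the reaction energy in electronic energy between the reactant and the product, each at its lowest located minimum at ωB97M-V/def2-TZVP//B3LYP-D3(BJ)/def2-SVP in the gas phase was 7.4 kcal/mol too high.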